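`[H]/[N:6]=[C:7](N)/[C:4](C)=[C:9](/C)O`

Which of the bonds C9-N6, C9-C4, C7-C4 and C7-N6 have to be made or broken in `[H]/[N:6]=[C:7](N)/[C:4](C)=[C:9](/C)O>>C[C@:9]1(O)[NH:6][C:7](N)=[C:4]1C`?

The steps of its class are taken from two public data sets and computed anew: those in which the same pattern of bonds between the same elements forms, breaks and changes in order.

Of these four, C9-N6 is the one new bond. No bond between two atoms is lost outright, and the other three change their order. C9-C4 drops to a single bond. C7-C4 rises to a double bond. C7-N6 drops to a single bond.

What is the reactant? `[H]/[N:6]=[C:7](N)/[C:4](C)=[C:9](/C)O` is an open chain whose backbone runs N6, C7, C4, C9. It has two double bonds, C7-N6 and C9-C4, and the single bond C7-C4 joins them. N6 and C9 stand at the two ends of this backbone, and the new bond links those ends.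

What sits on each of these atoms in the reactant? N6 bears one hydrogen and nothing else beyond C7. C7 bears an amino group. C4 bears a methyl group. C9 bears a methyl group and a hydroxyl group, so this end of the chain is an enol carbon. Every one of these groups stays on its atom through the step, and no hydrogen changes place.

What is new in the product? `C[C:4]1=[C:7](N)[NH:6][C@:9]1(C)O` is a four-membered ring made of one nitrogen and three carbons. C9 is now a stereocentre with four single bonds, and it carries oxygen and nitrogen on the same carbon. The one double bond of the ring lies between C7 and C4, and N6 is a ring nitrogen that keeps its hydrogen.

On geometries from B3LYP-D3(BJ)/def2-SVP throughout: electronic energies in the gas phase, with barriers from the minimum at the reactant end of the path.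

From B3LYP/def2-SVP to B3LYP-D3(BJ)/def2-SVP this step's barrier goes from 57.8 kcal/mol to 57.9 kcal/mol: by +0.1 kcal/mol.

Among the 261 steps of its class computed alike the median move is -0.1 kcal/mol; between -0.7 kcal/mol and +0.4 kcal/mol lie eight of ten: this step lies inside that span.

A small median move, -0.1 kcal/mol: what counts on a next step of this class computed alike is the allowance, 0.6 kcal/mol around the barrier at B3LYP/def2-SVP with the median added: it held in eight of ten or more of these steps.

For this step the sum is 57.7 kcal/mol and the barrier at B3LYP-D3(BJ)/def2-SVP 57.9 kcal/mol: 0.2 kcal/mol apart, within the allowance; without the median added the miss is 0.1 kcal/mol; this step is one of the 261 steps counted.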